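The problem as it is set: the reactant `CC(C)(C)/C=C\O` is taken apart in a single step into three molecules, `C[C:1](C)(/[CH:5]=[CH:8]\[OH:3])[CH3:4]>>C[C:1](C)=[CH2:4].[CH:8]#[CH:5].[OH2:3]`. What is the barrier, and what are the lengths of the four forming and breaking bonds at the transition state? On the convention of the answer: energies are given in electronic energy at B3LYP-D3/TZVP in the gas phase, unless something else is named, and a barrier is counted from the reactant as the data set optimised it on its own. The energies are the RGD1 data set's own, at B3LYP-D3/TZVP; the set assigned the saddle point to this reaction with a trained classifier and reports no path followed from it at a DFT level; bond orders and charges are ours, at B3LYP-D3(BJ)/def2-SVP on the data set's geometries.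

The solution begins with the drawn structures. In the reactant, C1 carries three methyl groups, one of them C4 with its hydrogen H4, and it is bonded to C5. C5 is doubly bonded to C8, and C8 bears the hydroxyl oxygen O3. Between reactant and products, C4-H4 breaks, O3-H4 forms, C1-C5 breaks and C8-O3 breaks. The drawn products show that C1-C4 rises to a double bond, and that the two carbons C5 and C8 are joined by a triple bond. The atoms H4, C4, C1, C5, C8 and O3 form a ring of six atoms at the transition state, so the question is what such a ring costs and how its bonds are distributed.

A forecaster who saw only the structures took up the barrier. The forecaster reasoned that the hydrogen comes from a methyl group without any activation, and it reasoned that the carbon-oxygen bond to be given up is a strong one. The forecaster held that a triple bond is costly to generate. The forecaster judged that the new oxygen-hydrogen bond of the water molecule would give some relief. For the hydrogen transfer, the forecaster expected a stretched but still partly intact bond to C4. The forecaster thought that the carbon-oxygen bond should be greatly extended at the saddle point.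

For the height of the saddle point the calculation gives a 104.0 kcal/mol barrier in electronic energy at B3LYP-D3/TZVP in the gas phase (above the reactant as the data set optimised it on its own). On that quantity, the blind forecast of 60.0 kcal/mol for the barrier in electronic energy at B3LYP-D3/TZVP in the gas phase (above the reactant as the data set optimised it on its own) came out 44.0 kcal/mol too low. The balance of the two sides comes out as a reaction energy of 50.7 kcal/mol in electronic energy at B3LYP-D3/TZVP in the gas phase (between the molecules of the two sides, each as the data set optimised it on its own). For the back reaction, in which three molecules meet, the calculation gives a reverse barrier of 53.3 kcal/mol in electronic energy at B3LYP-D3/TZVP in the gas phase (above the separate products, each as the data set optimised it on its own).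

The next question is the geometry of the ring. The calculation gives lengths of 1.17 Å for O3-H4 and 1.46 Å for C4-H4 and 2.59 Å for C1-C5 and 1.56 Å for C8-O3 at the transition state. On the bond from which the hydrogen is taken, the forecast of 1.35 Å for C4-H4 came out 0.11 Å too short, which counts as a hit. On the bond to the leaving oxygen, the forecast of 1.90 Å for C8-O3 came out 0.34 Å too long.

How far has each bond come? The terms need fixing here: bond orders are Wiberg bond orders in the IAO basis and charges are IAO charges, at B3LYP-D3(BJ)/def2-SVP on the data set's geometries. Among the heavy atoms of the ring, C1-C5 has made 80% of its change in bond order at the transition state, and C8-O3 has made 30% of its change in bond order. The calculation states the contrast directly: the bond order of C1-C5 at the transition state, 0.19, is smaller than that of C8-O3, 0.73. For the hydrogen, C4-H4 has made 65% of its change in bond order at the transition state, and O3-H4 has made 56% of its change in bond order. Each of the other three stands against the carbon-oxygen bond in the same sense: at the transition state, C1-C5 is further along than C8-O3, at the transition state, C4-H4 is further along than C8-O3, and at the transition state, O3-H4 is further along than C8-O3. The two bonds that gain order appear as C1-C4 with a bond order of 1.47 at the transition state and C8-C5 with a bond order of 2.09. The charges on the two carbons being parted are given as a charge of 0.19 e on C1 and a charge of -0.51 e on C5. Over the whole ring, the four forming and breaking bonds have made 58% of their change in bond order on average, and the saddle point is central.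

The answer: a barrier of 104.0 kcal/mol in electronic energy at B3LYP-D3/TZVP in the gas phase (above the reactant as the data set optimised it on its own); O3-H4 at 1.17 Å and C4-H4 at 1.46 Å and C1-C5 at 2.59 Å and C8-O3 at 1.56 Å at the transition state.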